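`CC[N+:6](=[CH2:4])[O-:1].C[N:8]=[CH2:9]`

The ring of reacting atoms at the saddle point holds five atoms, O1, N6, C4, N8 and C9, drawn here in their two molecules: `CC[N+:6](=[CH2:4])[O-:1].C[N:8]=[CH2:9]>>CC[N:6]1[CH2:4][N:8](C)[CH2:9][O:1]1`.

The step drawn here, read from left to right, is a 1,3-dipolar cycloaddition of a nitrone to an imine.

What are the two molecules? In the nitrone `[CH2:4]=[N+:6]([O-:1])CC`, N6 has a positive formal charge and carries an ethyl group, a double bond to the methylene carbon C4, and O1, which has a negative formal charge. In the imine `[CH2:9]=[N:8]C`, N8 carries a methyl group and a double bond to the methylene carbon C9.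

Which bonds change? C4-N8 forms, joining the nitrone's carbon to the imine's nitrogen, and O1-C9 forms, joining the nitrone's oxygen to the imine's carbon. C4-N6 drops to a single bond, and N8-C9 drops to a single bond.

What is new in the product? In `CC[N:6]1[CH2:4][N:8](C)[CH2:9][O:1]1`, N6 and O1 are neutral, and the two new bonds close the ring.

B3LYP-D3(BJ)/def2-SVP, gas phase, for energies, geometries and harmonic frequencies alike; in this class two molecules meet at the saddle point, and both barriers count from the separated molecules.

A barrier with zero-point energy is the electronic barrier plus the change in the energy that vibrations retain at absolute zero.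

This step has an electronic barrier of 5.7 kcal/mol; with zero-point energy it stands at 7.8 kcal/mol: a correction of +2.1 kcal/mol.

Four in five of 64 counted steps of the class show a correction from +1.6 kcal/mol to +2.2 kcal/mol, median +2.0 kcal/mol; this step's correction lies inside that range.

To estimate a further step of this class, add 2.0 kcal/mol to its electronic barrier and expect to be within 0.4 kcal/mol, as for at least four in five counted steps.

This step's own sum, 7.7 kcal/mol, misses the computed 7.8 kcal/mol by 0.1 kcal/mol: inside the margin.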